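The bonds to be made in `c1cncc(/[C:4](=[CH:7]\COC[CH:3]=[CH2:2])[CH:6]=[CH2:5])c1>>c1cncc([C:4]2=[CH:6][CH2:5][CH2:2][C@@H:3]3COC[C@H:7]32)c1` are C7-C3 and C5-C2, and no bond has to be broken outright. In addition, C7-C4, C6-C5 and C3-C2 each drop to a single bond, and C4-C6 rises to a double bond. The pyridine ring on C4 stands unchanged on both sides of the arrow. In the product, C4, C6, C5, C2, C3 and C7 make up a new six-membered ring that carries the double bond C4-C6. The ether chain between C7 and C3, two methylene groups around the oxygen, closes a five-membered ring with them, and the two rings share C7-C3. As drawn, from left to right, this step is an intramolecular Diels-Alder reaction. The saddle point and the minima on both sides were optimised at B3LYP-D3(BJ)/def2-SVP in the gas phase, and at the saddle point the ring fusion is trans. Every other level in this account is a single-point energy on those structures. How high is the barrier at the level of the structures? What do the other levels give for this saddle point, and how far apart do the numbers stand? And what does each level give for the whole step?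

The setting, unless another is named: electronic energy, B3LYP-D3(BJ)/def2-SVP, the gas phase, with a barrier measured from the reactant at its lowest located minimum. Making C7-C3 and C5-C2 costs a 21.2 kcal/mol barrier at B3LYP-D3(BJ)/def2-SVP in the gas phase, in electronic energy, above the reactant at its lowest located minimum in the calculation. Leaving the dispersion term out of the energy, the calculation arrives at a 25.5 kcal/mol barrier at B3LYP/def2-SVP//B3LYP-D3(BJ)/def2-SVP in the gas phase, in electronic energy, above the reactant at its lowest located minimum. A second functional with the same basis set gives an 18.4 kcal/mol barrier at PBE0-D3(BJ)/def2-SVP//B3LYP-D3(BJ)/def2-SVP in the gas phase, in electronic energy, above the reactant at its lowest located minimum. A third functional with another basis set brings a 22.9 kcal/mol barrier at M06-2X/6-31G(d)//B3LYP-D3(BJ)/def2-SVP in the gas phase, in electronic energy, above the reactant at its lowest located minimum.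

Now the whole step, from the open chain to the bicyclic product. With C7-C3 and C5-C2 closed, the step comes out with a -35.8 kcal/mol reaction energy at B3LYP-D3(BJ)/def2-SVP in the gas phase, in electronic energy, between the reactant and the product, each at its lowest located minimum. With the dispersion term left out, it shows a -33.5 kcal/mol reaction energy at B3LYP/def2-SVP//B3LYP-D3(BJ)/def2-SVP in the gas phase, in electronic energy, between the reactant and the product, each at its lowest located minimum. The second functional puts it at a -47.1 kcal/mol reaction energy at PBE0-D3(BJ)/def2-SVP//B3LYP-D3(BJ)/def2-SVP in the gas phase, in electronic energy, between the reactant and the product, each at its lowest located minimum. The third, with its other basis set, returns a -41.5 kcal/mol reaction energy at M06-2X/6-31G(d)//B3LYP-D3(BJ)/def2-SVP in the gas phase, in electronic energy, between the reactant and the product, each at its lowest located minimum.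

Back at the saddle point, each difference is now counted from the level of the structures. The dispersion term comes first, and at B3LYP-D3(BJ)/def2-SVP, in electronic energy, the D3(BJ) dispersion term lowers the barrier, counted from the reactant at its lowest located minimum, by 4.3 kcal/mol. For the second functional, going from B3LYP-D3(BJ)/def2-SVP to PBE0-D3(BJ)/def2-SVP//B3LYP-D3(BJ)/def2-SVP, in electronic energy in the gas phase, lowers the barrier, counted from the reactant at its lowest located minimum, by 2.8 kcal/mol. For the third, with its other basis set, going from B3LYP-D3(BJ)/def2-SVP to M06-2X/6-31G(d)//B3LYP-D3(BJ)/def2-SVP, in electronic energy in the gas phase, raises the barrier, counted from the reactant at its lowest located minimum, by 1.7 kcal/mol.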